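`CCC[C@H:4]([CH3:1])[O:3][CH:6]=[O:8]>>CCC[CH:4]=[CH2:1].[O:3]=[CH:6][OH:8]`

`COC(=O)[C@@H:4]([CH3:1])[O:3][CH:6]=[O:8]>>COC(=O)[CH:4]=[CH2:1].[O:3]=[CH:6][OH:8]`

The pair shown is made of two reactions of a single class: from left to right as drawn, an ester pyrolysis (syn elimination of an acid from a carboxylic or carbonic ester) each time.

One group separates the two structures: the propyl chain on C4 of the 2-pentyl member is a methoxycarbonyl group on C4 of the 1-(methoxycarbonyl)ethyl member. On the left-hand side of each reaction stands one molecule, a formate ester in which O3 joins C4 to the formyl carbon C6, and C1 is a methyl carbon on C4 that carries H1. On the right-hand side stand two molecules, an alkene and formic acid. The new bond is H1-O8, while H1-C1 and C4-O3 break. C1-C4 rises to a double bond, O3-C6 rises to a double bond, and C6-O8 drops to a single bond. The changed group sits on C4, an atom whose bonds change, on both sides: in the ester C4 also bears O3, and in the alkene C4 is a carbon of the double bond to C1.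

The four numbers rest on the structures optimised in the gas phase; either member's reaction energy is a difference between the separate, relaxed molecules of the two sides: right-hand side less left-hand side; which member has the lower, that is the more negative, reaction energy is said only for differences above 1.0 kcal/mol; only the medium changes; the reaction energies stay electronic and at B3LYP-D3(BJ)/def2-SVP.

For the reaction energy in the gas phase the calculation returns 24.0 kcal/mol for the 2-pentyl member and 19.3 kcal/mol for the 1-(methoxycarbonyl)ethyl member, so that the 1-(methoxycarbonyl)ethyl member lies 4.7 kcal/mol lower.

In a conductor-like polarizable continuum model of acetonitrile, 21.1 kcal/mol is computed as the reaction energy of the 2-pentyl member, 16.4 kcal/mol as that of the 1-(methoxycarbonyl)ethyl member; the difference comes to 4.7 kcal/mol, and the lower value belongs to the 1-(methoxycarbonyl)ethyl member.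

The difference, the 1-(methoxycarbonyl)ethyl member's reaction energy less the 2-pentyl member's, is what a formal exchange would cost or give: the 1-(methoxycarbonyl)ethyl member's reaction forwards together with the 2-pentyl member's backwards.

On going from the gas phase to the conductor-like model of acetonitrile the reaction energy of the 2-pentyl member shifts by -2.9 kcal/mol, the one of the 1-(methoxycarbonyl)ethyl member by -2.9 kcal/mol; the difference is -4.7 kcal/mol both times: unchanged to the tenth.

In this class, where 156 pairs of 168 reactions are counted, by size, reaction energies shift by 2.9 kcal/mol in the median and differences change by 0.3 kcal/mol; eight in ten differences change by no more than 0.6 kcal/mol; a lower member is named in the gas phase in 87 pairs; in the conductor-like model of acetonitrile that member stays lower in 75, gives way in none, and the call is too close in 12; this pair was itself counted.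

On a further pair from this class, the difference in the conductor-like model of acetonitrile can be put equal to the one in the gas phase, a rule that is off by 0.6 kcal/mol or less eight times out of ten; in 75 of the 87 ranked pairs the lower member stays the same; single reaction energies are shifted at least twice as much, 2.9 kcal/mol against 0.3 kcal/mol in the median; whether the continuum model is right in itself, these counts do not say.

In this pair the difference is the same to the tenth at both settings, within the rule's 0.6 kcal/mol; in the gas phase as in the conductor-like model of acetonitrile, the lower reaction energy belongs to the 1-(methoxycarbonyl)ethyl member.

How often such an estimate holds was counted on some computed cases of the class; for further cases it may hold less often.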